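`[H]/N=[CH:1]/[N+:7](=[O:3])[C:5]([O-:9])=[CH2:4]`

Look at the groups on and next to the reacting atoms: an imine unit at C1, an oxygen, O3, on N7, and a carbon, C5, that carries O9 and a methylene end, in `[H]/N=[CH:1]/[N+:7](=[O:3])[C:5]([O-:9])=[CH2:4]>>[H]/N=[CH:1]/[O:9][C:5](=[CH2:4])[N:7]=[O:3]`. A class here gathers steps in which the same bonds change; in this step a carbon-oxygen bond forms and a carbon-nitrogen bond breaks; its fellow members are steps that start from one molecule, from a public data set, recomputed here. For the class it counts which bonds change and which of them share an atom, nothing else in the molecule; no member has more than 10 non-hydrogen atoms. What sits on C1? One hydrogen and a double bond to the imine nitrogen, which bears a hydrogen of its own. Its third bond runs to N7. And N7? That nitrogen carries a positive formal charge, is double-bonded to O3 and is singly bonded to C5. Where is the negative charge? It stands on O9, the oxygen on C5, and C5 is double-bonded to C4, the methylene end. You can see that N7 and O9 are both neighbours of C5, so the atom that holds C1 in the reactant and the atom that holds it in the product are joined through one carbon. Which bonds must change as drawn? C1-N7 breaks and C1-O9 forms. And what is new in the product, `[H]/N=[CH:1]/[O:9][C:5](=[CH2:4])[N:7]=[O:3]`? C1 now bears O9 in place of N7, O9 links C1 and C5, and N7 and O9 are both formally neutral, N7 as a nitroso nitrogen on C5. In this class one molecule passes through the saddle point; level, geometries and harmonic frequencies: B3LYP-D3(BJ)/def2-SVP, gas phase; both barriers count from the minimum at the reactant end of the path. The energy that vibrations keep at absolute zero, the zero-point energy, differs between starting point and saddle point: that difference is added to the electronic barrier. This step's barrier is 24.3 kcal/mol in electronic energy and 23.0 kcal/mol with zero-point energy: a correction of -1.3 kcal/mol. -2.1 kcal/mol is the median correction over 137 of the class's steps, and -2.7 kcal/mol to -0.9 kcal/mol holds four in five of them; the step told here lies inside that range. To estimate a further step of this class, take 2.1 kcal/mol off its electronic barrier and expect to be within 1.2 kcal/mol, as for at least four in five counted steps. What the median correction gives here, 22.2 kcal/mol, misses the computed 23.0 kcal/mol by 0.8 kcal/mol: inside the margin.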